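How high is the barrier for this step? Start with the drawing: `[CoH:5]<-1(<-[C-:1]#[O+])(<-[P:4](c2ccccc2)(c2ccccc2)c2ccccc2)(<-[C-]#[O+])<-[CH2:2]=[CH:6]1CN1C(S/C(=C2\c3ccccc3NC2=O)C1=O)=S>>[Co:5](<-[P:4](c1ccccc1)(c1ccccc1)c1ccccc1)(<-[C-:1]#[O+])(<-[C-]#[O+])[C@H:6]([CH3:2])CN1C(=O)/C(=C2\C(Nc3c2cccc3)=O)SC1=S`. The step is a hydride shift from cobalt to the end carbon of a bound alkene. In the starting complex Co5 holds triphenylphosphine and two carbon monoxide ligands. The alkene carbon C6 carries a methylene that ends at the nitrogen of a rhodanine ring, a five-membered ring with a thione and a carbonyl, and that ring is joined by a carbon-carbon double bond to an oxindole. The alkene starts lined up with the bond from Co5 to H5. At the start P4 stands beside H5 on Co5, and at the end it still stands beside H5. In the end drawing C2 belongs to a methyl group and C6 is a secondary carbon bonded to Co5, with its arm unchanged. Behind both energies and geometries stands OrbMol v2, a neural network potential; OrbMol v2 imitates ωB97M-V/def2-TZVPD, and a small network taught at this level on similar steps corrected geometries and energies alike. C2-H5 forms while Co5-H5 and Co5-C2 turn into an agostic contact.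

The forecaster saw the drawing, the kind of step, the method and a note on the starting form, but no number. The forecaster reasoned that the phosphine enriched the cobalt while the two carbonyls drew density back, and it judged that the aligned alkene needed little reorganisation. It argued that H5 had only to slide onto C2 as C6 tightened its bond to Co5, and that a metal-hydrogen bond, spherical at hydrogen, could bend while keeping overlap with both partners, which pointed to a low barrier. It expected the bulky phosphine and the substituted carbon C6, closing on a crowded metal, to raise that barrier a little, with the electron-rich metal offsetting part of the rise. It judged the overall change mildly downhill: a cobalt-hydrogen bond and the side-on hold of the alkene were traded for a carbon-hydrogen bond and a hindered cobalt-carbon bond, and it reasoned that an agostic contact from the new methyl group or the side chain recovered much of what the metal lost. It treated the heterocyclic arm as a spectator whose mildly withdrawing nitrogen slightly strengthened the metal-alkyl bond. It expected an early to central saddle point, with the bond from Co5 to H5 stretched only a little and the bridging hydrogen still far from C2.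

The measure is gas-phase electronic energy, from the first minimum. This step has an activation barrier of 1.8 kcal/mol. One initial conformer stands behind the barrier. For the barrier the forecast stood at 9.0 kcal/mol, 7.2 kcal/mol too high. Counted from the start, the final form is 3.2 kcal/mol lower, and the final form faces a return barrier of 5.0 kcal/mol. For the end minus the start the forecast stood at -6.0 kcal/mol, 2.8 kcal/mol too low. In one direction, forward or back, the barrier lies near the method's error.

Follow the forming bond first. C2-H5 passes from 1.62 Å at the top to 1.21 Å at the finish; for C2-H5 at the saddle the guess stood at 1.70 Å, 0.08 Å too long. Then take the hydrogen's hold on the metal. Co5-H5 goes from 1.47 Å at the outset to 1.50 Å at the top and to 1.64 Å at the finish; the forecast of 1.53 Å for Co5-H5 in the transition state proved 0.03 Å too long. Co5-C2 is 2.19 Å at the outset, 2.12 Å at the top and 2.14 Å at the finish. Around these contacts the rest of the frame adjusts. C6-C2 runs from 1.36 Å through 1.40 Å at the top to 1.47 Å. Co5-C6 passes from 2.09 Å at the top to 1.97 Å at the finish. At the top Co5-P4 measures 2.20 Å; it is 2.17 Å at the outset and 2.26 Å at the finish. Co5-C1 is 1.78 Å at the outset, 1.77 Å at the top and 1.74 Å at the finish. The angle C6-Co5-H5 is 88° at the top. At the end H5 and C2 are held by Co5 in an agostic contact, which the drawing leaves out.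

Read the result with these in hand. All three points were treated with paired spins, as a singlet. Zero-point energy is left out of the electronic energies, and a hydrogen moves in this step. Forms with the ligands rearranged were not computed. No other reactive group of the molecule was tested. Only this step of the cycle was computed. Which carbon ends on cobalt was set by the drawing and not found by the calculation.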